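`C=C/[CH:3]=[N+:2](/C)[CH2-:9].COCC[C:8]#[CH:6]`

What barrier does this step have, and what margin do I keep when I estimate a further step of its kind?

Start with the ring of five reacting atoms at the saddle point, C3, N2, C9, C8 and C6, and find them in the reaction as drawn: `C=C/[CH:3]=[N+:2](/C)[CH2-:9].COCC[C:8]#[CH:6]>>C=C[C@@H:3]1[N:2](C)[CH2:9][C:8](CCOC)=[CH:6]1`.

As drawn, from left to right, this step is a 1,3-dipolar cycloaddition of an azomethine ylide to an alkyne.

Take the ylide. N2 carries a formal positive charge, a methyl group and a double bond to C3. C3 bears one hydrogen and a vinyl group. N2 is also singly bonded to C9, a methylene end with a formal negative charge. The other molecule is a terminal alkyne: C6 bears one hydrogen, and C8 bears a chain of two methylene groups that ends in a methoxy group.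

Two bonds form: C3-C6 and C9-C8. C3-N2 drops to a single bond, and C6-C8, triple in the alkyne, is a double bond in the product. The product is a neutral ring in which N2 is an amine nitrogen with three single bonds. C3 is a stereocentre, and the new ring holds the double bond C6-C8, with the chain on C8.

In the steps of this class two molecules meet at the saddle point; either barrier is a height above the separated molecules; energies, harmonic frequencies and geometries are from B3LYP-D3(BJ)/def2-SVP, each gas ideal, 1 atm, 298.15 K. A free energy of activation holds more than the electronic barrier: the changes in zero-point energy and thermal enthalpy, and the entropy change times minus the temperature. This step's barrier: 2.1 kcal/mol in electronic energy, 15.9 kcal/mol in free energy; the correction is +13.8 kcal/mol. Taken alone the entropy term amounts to +13.0 kcal/mol; joining two freely moving molecules into one unit at the saddle point trades translation and rotation for vibration. The median of the corrections over 209 counted steps of this class is +13.2 kcal/mol; between +11.9 kcal/mol and +15.4 kcal/mol lie four of five; the step told here lies inside that range. Once 13.2 kcal/mol was added, the electronic barrier came within the margin, 2.2 kcal/mol, of the barrier in free energy in at least four of five counted steps; estimate a further step likewise. This step's own sum, 15.3 kcal/mol, misses the computed 15.9 kcal/mol by 0.6 kcal/mol: inside the margin.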